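Six atoms make up the ring in which the bonds change, and the drawn reaction lays them out: `Cl[C:3]1=[CH:2]C[CH:4]=[CH:5]1.Fc1ccc([CH:6]=[O:1])cc1>>Fc1ccc([C@@H:6]2[C@@H:2]3C[C@@H:4]([CH:5]=[C:3]3Cl)[O:1]2)cc1`. As drawn, from left to right, this step is a hetero-Diels-Alder reaction of a diene with a heterodienophile. Partner A is `Cl[C:3]1=[CH:2]C[CH:4]=[CH:5]1`, which bears C2, C3, C4 and C5, and partner B is `[O:1]=[CH:6]c1ccc(F)cc1`, which bears O1 and C6.

Start with the drawing. Partner A is a five-membered carbon ring: C3 is double-bonded to C2, C4 is double-bonded to C5, and a methylene carbon links C2 and C4. Chlorine stands on C3, right next to C2, while C4 carries only hydrogen. In partner B, C6 is double-bonded to O1 and carries one hydrogen and a benzene ring with fluorine at the opposite corner.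

Two bonds form: C2-C6 and C4-O1. In the product, C6 and O1 bridge C2 and C4. Reading across the arrow, C3-C5 rises to a double bond, C2-C3 and C5-C4 drop to single bonds, and C6-O1 drops to a single bond.

That leaves several open questions. Do the two new bonds grow at one pace? Where between the two ends does the saddle point lie? Which partner hands electrons to the other? How high is the climb, and where does it end?

The exo transition state in the calculation has 1.97 Å for C2-C6 and 2.04 Å for C4-O1 at the transition state. At the product end they settle at a C2-C6 distance of 1.57 Å at the product end of the path and a C4-O1 distance of 1.46 Å. For how far each has come, the bond orders are of Wiberg's kind, in the IAO basis and the charges are IAO charges, at B3LYP-D3(BJ)/def2-SVP. C2-C6 has covered 55% of the way to its product bond order at the transition state, and C4-O1 has covered 40% of the way to its product bond order. The saddle point is central, and along the path the bonds change in one stage.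

Now the electrons. The gap from the HOMO of partner A to the LUMO of partner B at B3LYP-D3(BJ)/def2-SVP, 4.2 eV, is smaller than the gap from the HOMO of partner B to the LUMO of partner A at B3LYP-D3(BJ)/def2-SVP, 6.3 eV. On the charges, partner A has given up 0.27 e of charge at the transition state. The carbon that meets O1 carries -0.12 e on C4 at the reactant end of the path, then 0.02 e on C4 at the transition state.

Next comes the cost. For the energies, energies are given in free energy (low modes after Grimme, 1 M) at M06-2X/def2-TZVP//B3LYP-D3(BJ)/def2-SVP in the gas phase and a barrier is counted from the separated molecules, unless something else is named. The calculation gives a 35.7 kcal/mol barrier at M06-2X/def2-TZVP//B3LYP-D3(BJ)/def2-SVP in the gas phase, in free energy (low modes after Grimme, 1 M), above the separated molecules. What does it take to bend each partner into shape? The 24.3 kcal/mol of electronic energy to distort partner A, the 16.0 kcal/mol of electronic energy to distort partner B and the electronic interaction energy of -22.8 kcal/mol between them add up to the barrier of 17.5 kcal/mol in electronic energy above the separated molecules at B3LYP-D3(BJ)/def2-SVP in the gas phase. Where does the step end? The path closes with a reaction energy of 9.1 kcal/mol at M06-2X/def2-TZVP//B3LYP-D3(BJ)/def2-SVP in the gas phase, in free energy (low modes after Grimme, 1 M), between the separate, relaxed molecules of the two sides.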